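`N[NH:8][C:2](=O)[O:5][CH3:4]`

Three bonds form or break between the two sides. C4-N8 forms, while C4-O5 and N8-C2 break. The methyl carbon C4 is bonded to O5 in the reactant and to N8 in the product, and C2 and O5 belong to carbon dioxide on the product side. For the hydrogen member the whole step is `N[NH:8][C:2](=O)[O:5][CH3:4]>>N[NH:8][CH3:4].O=[C:2]=[O:5]`. At the transition state the reacting atoms form a ring of four atoms.

What is changed between the two reactions? N8 bears a hydrogen in `COC(=O)NN` and a methyl group in `COC(=O)N(C)N`. Everything else is drawn alike.

Where does the change sit? It stands directly on N8, an atom that receives one bond, to C4, and gives up another, to C2. What does a methyl group at such a place do to the barrier? Does it alter how far each bond has changed at the saddle point, or the charge that N8 bears there?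

How high are the two barriers? A word on conventions is needed here: unless something else is named, an energy here is an electronic energy at B3LYP-D3/TZVP in the gas phase, and a barrier is counted from the reactant as the data set optimised it on its own. The energies are the RGD1 data set's own, at B3LYP-D3/TZVP; the set assigned each saddle point to its reaction with a trained classifier and reports no path followed from any of them at a DFT level; bond orders and charges are ours, at B3LYP-D3(BJ)/def2-SVP on the data set's geometries. In the computed energies, from the hydrogen member to the methyl member the barrier in electronic energy at B3LYP-D3/TZVP in the gas phase (above the reactant as the data set optimised it on its own) goes down by 4.1 kcal/mol, from 69.6 kcal/mol to 65.5 kcal/mol.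

How far has each bond changed at the saddle point? On the terms used: by bond order is meant the Wiberg bond order in the IAO basis, by charge the IAO charge, at B3LYP-D3(BJ)/def2-SVP on the data set's geometries. The varied group stands on N8. The new bond to that atom, C4-N8, is set against the bond that C4 gives up: at the transition state of the hydrogen member, C4-N8 is less advanced than C4-O5. For the other member, at the transition state of the methyl member, C4-O5 is further along than C4-N8.

What of the other bond at N8, the one to C2? Again it is set against C4-O5: C4-O5 is further along than N8-C2 at the transition state of the hydrogen member. With the methyl group in place, at the transition state of the methyl member, N8-C2 is less advanced than C4-O5.

Where between the two sides does each saddle point lie? By the bond orders, the transition state is central in both members.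

Which quantities are alike in the two pictures? The side-by-side reading is that the two members are about the same in the share of its change in bond order that C4-N8 has made, the share of its change in bond order that C4-O5 has made, the share of its change in bond order that N8-C2 has made, the charge on C4, the charge on O5 and the charge on C2, all at the transition state.

What differs, then? The atom to ask about is the one that bears the varied group: the charge on N8 at the transition state of the hydrogen member, -0.24 e, is more negative than that at the transition state of the methyl member, -0.08 e.

How do the two product sides compare in energy? The products are carbon dioxide with `CNN` in one case and with `CN(C)N` in the other, and the reaction energy in electronic energy at B3LYP-D3/TZVP in the gas phase (between the molecules of the two sides, each as the data set optimised it on its own) for the hydrogen member, -0.6 kcal/mol, is higher than that for the methyl member, -2.9 kcal/mol.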